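The groups at the reacting atoms can be read from the step as drawn: `C[N-:4][N+:9]#[C:2]C(F)(F)F.CO[C:3](C)=[CH2:5]>>CO[C@@:3]1(C)[C:2](C(F)(F)F)=[N:9][N:4](C)[CH2:5]1`.

The step drawn here, read from left to right, is a 1,3-dipolar cycloaddition of a nitrile imine to an alkene.

In the nitrile imine `C[N-:4][N+:9]#[C:2]C(F)(F)F`, a trifluoromethyl group sits on C2 and a methyl group on N4. N9 stands between these two atoms, triply bonded to C2 and singly bonded to N4; it carries a formal positive charge, and N4 carries a formal negative one. The alkene `CO[C:3](C)=[CH2:5]` bears a methoxy group and a methyl group on C3, and its other alkene carbon, C5, is a methylene end. The product `CO[C@@:3]1(C)[C:2](C(F)(F)F)=[N:9][N:4](C)[CH2:5]1` is one neutral molecule with a five-membered ring made up of C2, C3, C5, N4 and N9. Two bonds are new on the product side. C2-C3 forms, joining the carbon with the trifluoromethyl group to the carbon with the methoxy group, and N4-C5 forms, joining the nitrogen with the methyl group to the methylene carbon. No bond between two atoms is gone from the drawing. C3-C5 drops to a single bond, and C2-N9, drawn triple on the left, is drawn double on the right. The formal charges on N4 and N9 are absent from the product, where C3 is a stereocentre drawn with one defined configuration.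

Both levels are run on one set of geometries, from B3LYP-D3(BJ)/def2-SVP; by reaction energy is meant the difference between the separate, relaxed molecules of the two sides; the comparison is of electronic energies in the gas phase. For this step the calculation gives a reaction energy of -64.1 kcal/mol at M06-2X/def2-TZVP and of -67.8 kcal/mol at ωB97M-V/def2-TZVP: the reaction energy shifts by -3.7 kcal/mol. Over 323 counted steps of this class, the shift has its median at -3.4 kcal/mol; -4.1 kcal/mol to -2.9 kcal/mol holds eight of ten; this step, one of those counted, lies inside that span. Given a further step of the class, take 3.4 kcal/mol off its reaction energy at M06-2X/def2-TZVP to estimate the one at ωB97M-V/def2-TZVP; the margin is 0.7 kcal/mol, as far as that span reaches from the median; what the margin covers is the shift's spread among the counted steps, not the error of either level. For this step the rule yields -64.1 kcal/mol less 3.4 kcal/mol, that is -67.5 kcal/mol; the value computed at ωB97M-V/def2-TZVP is -67.8 kcal/mol; 0.3 kcal/mol apart, inside the margin.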